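The bonds to make and break can be read straight from the drawing: `CC(C)[C:7](C)=[C:8]=O.FC[CH:5]=[O:4]>>CC(C)[C@@:7]1(C)[C:8](=O)[O:4][C@H:5]1CF`. As drawn, from left to right, this step is a [2+2] cycloaddition of a ketene with a carbonyl compound to a beta-lactone. In the ketene, `CC(C)[C:7](C)=[C:8]=O`, C7 and C8 are joined by a double bond, and C7 carries a methyl group and an isopropyl group. The carbonyl partner, `FC[CH:5]=[O:4]`, is fluoroacetaldehyde: C5 and O4 are joined by a double bond, and C5 carries a hydrogen and a fluoromethyl group. Two bonds form, and each one links the two molecules. C7-C5 is a new carbon-carbon bond between the ketene's substituted carbon and the aldehyde carbon. C8-O4 is a new carbon-oxygen bond between the ketene's central carbon and the aldehyde oxygen. No bond comes apart altogether. C7-C8 drops to a single bond, and C5-O4 drops to a single bond. The right-hand side holds one molecule, `CC(C)[C@@:7]1(C)[C:8](=O)[O:4][C@H:5]1CF`, with a four-membered ring of three carbons and one oxygen. Its ring oxygen O4 is bonded to C8, which also bears a carbonyl oxygen, so the ring is a cyclic ester. C7 and C5 are stereocentres in this product, and each is drawn with a defined configuration.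

A single level serves throughout, B3LYP-D3(BJ)/def2-SVP in the gas phase, for geometries and harmonic frequencies too; a reaction energy here is the product side's energy less the reactant side's, taken between the separate, relaxed molecules of the two sides; throughout this class two molecules become one. The electronic reaction energy of this step, -37.3 kcal/mol, becomes -31.9 kcal/mol with zero-point energy: the correction amounts to +5.4 kcal/mol. Every vibration keeps some energy even at absolute zero, its zero-point energy; where two molecules join, part of their translation and rotation turns into new vibrations, which add to the product side's zero-point energy. Over 22,029 computed steps of every class in which two molecules become one (up to 28 non-hydrogen atoms), the correction has a median of +4.5 kcal/mol, and four in five lie between +3.4 kcal/mol and +5.6 kcal/mol; without a class to go by, the estimate is the electronic reaction energy plus 4.5 kcal/mol, give or take 1.1 kcal/mol. That margin comes from the classes counted, most of them cycloadditions, and holds less often outside them. In this one class 383 steps are counted: median correction +4.8 kcal/mol, four fifths of them between +4.2 kcal/mol and +5.2 kcal/mol; this step's own correction lies over that range. On a further step of the class the estimate of the reaction energy with zero-point energy is its electronic reaction energy plus 4.8 kcal/mol, give or take 0.6 kcal/mol, that range's farthest reach from its median; what the margin covers is the correction's spread, not the error of a reaction energy. Here the rule by the count of molecules yields -32.8 kcal/mol and the calculation -31.9 kcal/mol: a gap of 0.9 kcal/mol, inside that rule's margin of 1.1 kcal/mol. By the class's rule the estimate is -37.3 kcal/mol plus 4.8 kcal/mol, or -32.5 kcal/mol: a gap of 0.6 kcal/mol to the computed -31.9 kcal/mol, inside that rule's margin of 0.6 kcal/mol; here the class's rule comes nearer; since the class's margin is the longer side of the class's range, a step beyond the end nearer the median can still lie inside that margin.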